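The reaction is drawn as `CC/[CH:7]=[N+:4](/C)[O-:9].N#C[C:6](C#N)=[CH2:2]>>CC[C@@H:7]1[N:4](C)[O:9][CH2:2][C:6]1(C#N)C#N`. On the left, C7 carries an ethyl group and one hydrogen and is double-bonded to N4. N4 bears a methyl group and a formal positive charge, and its other neighbour is O9, which holds the matching formal negative charge. C7, N4 and O9 thus form the three-atom chain of a nitrone. The second partner is an alkene whose two ends differ: C2 is a methylene end with two hydrogens, whereas C6 carries two cyano groups and no hydrogen.

The labels on the right show how these ends are matched. C7 joins C6, and O9 joins C2, so the carbon end of the chain meets the carbon with the cyano groups and the oxygen end meets the methylene end. Two bonds form in this step: C7-C6 and O9-C2. C7-N4 drops to a single bond, and C6-C2 drops to a single bond. The product, `CC[C@@H:7]1[N:4](C)[O:9][CH2:2][C:6]1(C#N)C#N`, is drawn as a five-membered ring with nitrogen and oxygen side by side. Three of its ring atoms come from the first partner and two from the second. Going round it, N4 is bonded to O9, O9 to C2, C2 to C6, C6 to C7 and C7 back to N4. The formal charges on N4 and O9 are gone in the drawn product. C7 now has four different neighbours, namely hydrogen, the ethyl group, N4 and C6, and the product is drawn with a defined configuration at that carbon. How high is the barrier on the way to this ring?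

Each number in a solvent rests on single points at the gas-phase geometries, in electronic energy at B3LYP-D3(BJ)/def2-SVP, and is set against the gas phase; the barrier is counted from the complex of the two partners; up to 0.5 kcal/mol counts as about the same. The calculation finds a barrier of 8.5 kcal/mol in the gas phase for this step. The ethyl group stays on C7 and the methyl group stays on N4. With the conductor-like model, acetonitrile lowers the barrier by 3.4 kcal/mol; toluene lowers it by 1.8 kcal/mol. Both cyano groups stay on C6. With SMD, acetonitrile lowers the barrier by 4.3 kcal/mol; toluene lowers it by 2.0 kcal/mol. Between the conductor-like model and SMD the barrier differs most for acetonitrile: by 0.9 kcal/mol, SMD's being the lower. Charges are IAO charges. The labelled atoms are, as drawn, the ethyl-bearing carbon C7, the nitrogen N4, the oxygen O9, the methylene carbon C2 and the cyano-bearing carbon C6; at them C7-C6 and O9-C2 form, while C7-N4 and C6-C2 each drop to a single bond. Signs aside, the labelled atoms bear 0.24 e less charge at the transition state than at the reactant end of the path. In every 100 steps computed alike whose labelled atoms bear over 0.10 e less charge, signs aside, at the transition state, acetonitrile in the conductor-like model lowers the barrier in 31, raises it in 32 and leaves it about the same in 37: this step belongs to the 31 with the lower barrier; in SMD acetonitrile lowers this step's barrier.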